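`O=c1o[cH:9][cH:4][cH:1][cH:6]1.C[N:2](C)/[CH:8]=[CH:10]/C=O`

Bonds to make: C6-C8 and C9-C10, and the drawing breaks none outright: `O=c1o[cH:9][cH:4][cH:1][cH:6]1.C[N:2](C)/[CH:8]=[CH:10]/C=O>>C[N:2](C)[C@H:8]1[C@H:6]2C(=O)O[C@H:9]([CH:4]=[CH:1]2)[C@@H:10]1C=O`.

As drawn, from left to right, this step is a Diels-Alder reaction of a 2-pyrone with an alkene.

Reading the labels: C6 is the ring carbon next to the carbonyl carbon, and C9 is the one next to the ring oxygen. C8 carries the dimethylamino group through N2, and C10 carries the aldehyde group. In the ring, C6-C1 and C4-C9 each drop to a single bond, while C1-C4 rises to a double bond. Outside it, C8-C10 drops to a single bond. The ester link of the pyrone stays in the product, as a bridge between C6 and C9.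

How high is the climb to this one saddle point? And how far does the quoted figure move with the kind of energy, the level and the medium?

A convention comes first: what follows is electronic energy at ωB97M-V/def2-TZVP on geometries from B3LYP-D3(BJ)/def2-SVP in the gas phase wherever nothing else is named, with each barrier counted from the separated molecules. The calculation finds a barrier in electronic energy above the separated molecules at ωB97M-V/def2-TZVP//B3LYP-D3(BJ)/def2-SVP in the gas phase that comes to 17.8 kcal/mol.

Now the same saddle point, one kind of energy at a time. The next rung of the ladder is a barrier in electronic energy with zero-point energy above the separated molecules at ωB97M-V/def2-TZVP//B3LYP-D3(BJ)/def2-SVP in the gas phase that comes to 18.9 kcal/mol. The rung after it holds a barrier in enthalpy above the separated molecules at ωB97M-V/def2-TZVP//B3LYP-D3(BJ)/def2-SVP in the gas phase that comes to 18.3 kcal/mol. Then comes a barrier in free energy (harmonic, 1 atm) above the separated molecules at ωB97M-V/def2-TZVP//B3LYP-D3(BJ)/def2-SVP in the gas phase that comes to 32.0 kcal/mol.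

In the treatment of low modes after Grimme, each vibration's entropy lies between that of a harmonic oscillator and that of a free rotor, closer to the rotor the softer the vibration, while zero-point energy and enthalpy stay harmonic. This treatment brings a barrier in free energy (low modes after Grimme, 1 atm) above the separated molecules at ωB97M-V/def2-TZVP//B3LYP-D3(BJ)/def2-SVP in the gas phase that comes to 32.9 kcal/mol.

The standard state is the remaining switch. On the harmonic route it leads to a barrier in free energy (harmonic, 1 M) above the separated molecules at ωB97M-V/def2-TZVP//B3LYP-D3(BJ)/def2-SVP in the gas phase that comes to 30.1 kcal/mol. On the other route it leads to a barrier in free energy (low modes after Grimme, 1 M) above the separated molecules at ωB97M-V/def2-TZVP//B3LYP-D3(BJ)/def2-SVP in the gas phase that comes to 31.0 kcal/mol.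

Now the level of theory. Keeping the structures of the saddle point and of the minima on both sides as B3LYP-D3(BJ)/def2-SVP gave them, the barrier in electronic energy above the separated molecules in the gas phase is 14.5 kcal/mol at B3LYP-D3(BJ)/def2-SVP, 14.8 kcal/mol at M06-2X/6-311+G(d,p), 13.9 kcal/mol at M06-2X/6-31G(d), 20.4 kcal/mol at ωB97X-D/def2-TZVP and 17.8 kcal/mol at ωB97M-V/def2-TZVP.

Each method can also be taken alone. First, in electronic energy in the gas phase, the change from B3LYP-D3(BJ)/def2-SVP to M06-2X/6-31G(d)//B3LYP-D3(BJ)/def2-SVP moves the barrier, counted from the separated molecules, by 0.6 kcal/mol, which counts as about the same. Next, in electronic energy in the gas phase, the change from B3LYP-D3(BJ)/def2-SVP to M06-2X/6-311+G(d,p)//B3LYP-D3(BJ)/def2-SVP moves the barrier, counted from the separated molecules, by 0.3 kcal/mol, which counts as about the same. Finally, in electronic energy in the gas phase, the change from B3LYP-D3(BJ)/def2-SVP to ωB97X-D/def2-TZVP//B3LYP-D3(BJ)/def2-SVP raises the barrier, counted from the separated molecules, by 5.9 kcal/mol.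

Solvent models go last. For acetonitrile, going from the gas phase to a conductor-like polarizable continuum model of acetonitrile at B3LYP-D3(BJ)/def2-SVP, in electronic energy, raises the barrier, counted from the separated molecules, by 2.1 kcal/mol. The second model of it gives this: going from the gas phase to the SMD (solvation model based on density) continuum model of acetonitrile at B3LYP-D3(BJ)/def2-SVP, in electronic energy, raises the barrier, counted from the separated molecules, by 1.6 kcal/mol. For toluene, going from the gas phase to a conductor-like polarizable continuum model of toluene at B3LYP-D3(BJ)/def2-SVP, in electronic energy, raises the barrier, counted from the separated molecules, by 1.2 kcal/mol. Its second model gives this: going from the gas phase to the SMD (solvation model based on density) continuum model of toluene at B3LYP-D3(BJ)/def2-SVP, in electronic energy, raises the barrier, counted from the separated molecules, by 1.9 kcal/mol.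

Where does the step lead? The geometry's own level has a 6.3 kcal/mol reaction energy in electronic energy between the minima at the two ends of the path at B3LYP-D3(BJ)/def2-SVP in the gas phase. The path ends with a -4.3 kcal/mol reaction energy in electronic energy between the minima at the two ends of the path at ωB97M-V/def2-TZVP//B3LYP-D3(BJ)/def2-SVP in the gas phase.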